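In `COC(=O)[N-:7]/[N+:8](C)=[N:3]/C.CC(=O)O[CH:4]=[CH2:6]>>COC(=O)[N:7]1[N:8](C)[N:3](C)[C@H:4](OC(C)=O)[CH2:6]1`, N7 of the first molecule carries the methoxycarbonyl group, while N8 and N3 each carry a methyl group. On the alkene, C4 carries the acetoxy group and C6 is a methylene end. N7 bears the formal negative charge and N8 the formal positive one.

Which bonds change? N3-C4 and N7-C6 form, and these two bonds close a ring through N7, N8, N3, C4 and C6. C4-C6 drops to a single bond, and N3-N8 drops to a single bond.

The step drawn here, read from left to right, is a 1,3-dipolar cycloaddition of an azimine to an alkene.

How easy should this step be? The forecaster reasoned that three contiguous nitrogens with formal charges would make the dipole reactive. The oxygen on the alkene should ease the barrier as well.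

What should the step release? The forecaster reasoned that two pi bonds would be traded for two new carbon-nitrogen sigma bonds and that the formal charges would be quenched. That trade should drive the reaction strongly. The new ring and the lost conjugation of the carbamate nitrogen should temper it.

How high is the barrier, then? What follows is electronic energy at ωB97M-V/def2-TZVP on geometries from B3LYP-D3(BJ)/def2-SVP in the gas phase wherever nothing else is named, with each barrier counted from the separated molecules. The path computed for this step runs through the endo saddle point. The calculation places the saddle point at a 15.5 kcal/mol barrier in electronic energy above the separated molecules at ωB97M-V/def2-TZVP//B3LYP-D3(BJ)/def2-SVP in the gas phase. The blind forecast of 13.0 kcal/mol for the barrier in electronic energy above the separated molecules at ωB97M-V/def2-TZVP//B3LYP-D3(BJ)/def2-SVP in the gas phase lies 2.5 kcal/mol under the calculated value.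

What changes with the kind of energy? The first correction yields a 17.2 kcal/mol barrier in electronic energy with zero-point energy above the separated molecules at ωB97M-V/def2-TZVP//B3LYP-D3(BJ)/def2-SVP in the gas phase. Next comes a 16.4 kcal/mol barrier in enthalpy above the separated molecules at ωB97M-V/def2-TZVP//B3LYP-D3(BJ)/def2-SVP in the gas phase.

The free energy of activation is the free-energy difference between the transition state and the starting molecules, the quantity that enters the rate of the step. The first value of this kind is a 30.8 kcal/mol barrier in free energy (harmonic, 1 atm) above the separated molecules at ωB97M-V/def2-TZVP//B3LYP-D3(BJ)/def2-SVP in the gas phase. The treatment of low modes brings a 31.6 kcal/mol barrier in free energy (low modes after Grimme, 1 atm) above the separated molecules at ωB97M-V/def2-TZVP//B3LYP-D3(BJ)/def2-SVP in the gas phase. A change of standard state gives a 28.9 kcal/mol barrier in free energy (harmonic, 1 M) above the separated molecules at ωB97M-V/def2-TZVP//B3LYP-D3(BJ)/def2-SVP in the gas phase and a 29.7 kcal/mol barrier in free energy (low modes after Grimme, 1 M) above the separated molecules at ωB97M-V/def2-TZVP//B3LYP-D3(BJ)/def2-SVP in the gas phase.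

Where does the step lead? The calculation finds a -49.4 kcal/mol reaction energy in electronic energy between the separate, relaxed molecules of the two sides at ωB97M-V/def2-TZVP//B3LYP-D3(BJ)/def2-SVP in the gas phase. The blind forecast of -42.0 kcal/mol for the reaction energy in electronic energy between the separate, relaxed molecules of the two sides at ωB97M-V/def2-TZVP//B3LYP-D3(BJ)/def2-SVP in the gas phase lies 7.4 kcal/mol over the calculated value. The step also shows a -30.8 kcal/mol reaction energy in electronic energy between the minima at the two ends of the path at ωB97M-V/def2-TZVP//B3LYP-D3(BJ)/def2-SVP in the gas phase. It carries a -28.0 kcal/mol reaction energy in electronic energy between the minima at the two ends of the path at B3LYP-D3(BJ)/def2-SVP in the gas phase.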